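Read from the drawing `C/[CH:4]=[CH:2]/[CH:3]=[CH2:1].O=C1OCC[C:9]1=[CH2:5]>>C[C@H:4]1[CH:2]=[CH:3][CH2:1][CH2:5][C@:9]12CCOC2=O`, C4 of the diene carries a methyl group, while C1 at the other end of the diene is a methylene end. In the second molecule, C5 is a methylene end doubly bonded to C9. C9 belongs to a ring of five atoms, and its neighbour in that ring is the carbonyl carbon of the ester group. Two new bonds form, C1-C5 and C4-C9. C5-C9 drops to a single bond, as do C1-C3 and C2-C4, and C3-C2 rises to a double bond. The product holds a new ring of six atoms, and C9 is shared between this ring and the ring of five atoms. The step drawn here, read from left to right, is a Diels-Alder reaction.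

The saddle point and the minima on both sides were optimised at B3LYP-D3(BJ)/def2-SVP, and every other level here is a single point on those geometries. At the saddle point the reacting atoms form a ring of six atoms, and the shape is endo. What does each of the other levels do to the barrier? How high does the barrier stand at each of them? And what becomes of the reaction energy? Unless something else is named, an energy here is an electronic energy at B3LYP-D3(BJ)/def2-SVP in the gas phase and a barrier is counted from the separated molecules.

In the first comparison the functional stays and the basis set changes: set against B3LYP-D3(BJ)/def2-SVP, B3LYP-D3(BJ)/6-31G(d)//B3LYP-D3(BJ)/def2-SVP moves the barrier, counted from the separated molecules, by 0.3 kcal/mol: the two values count as about the same; both barriers are in electronic energy in the gas phase. With the basis set kept and another functional in its place, set against B3LYP-D3(BJ)/def2-SVP, ωB97X-D/def2-SVP//B3LYP-D3(BJ)/def2-SVP raises the barrier, counted from the separated molecules, by 3.9 kcal/mol; both barriers are in electronic energy in the gas phase. Functional and basis set both differ in the third comparison, where set against B3LYP-D3(BJ)/def2-SVP, M06-2X/def2-TZVP//B3LYP-D3(BJ)/def2-SVP raises the barrier, counted from the separated molecules, by 5.9 kcal/mol; both barriers are in electronic energy in the gas phase.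

How high, then, is the saddle point at each level? The level of the optimisation gives a barrier of 11.1 kcal/mol in electronic energy above the separated molecules at B3LYP-D3(BJ)/def2-SVP in the gas phase. The single point with the changed basis set gives a barrier of 10.8 kcal/mol in electronic energy above the separated molecules at B3LYP-D3(BJ)/6-31G(d)//B3LYP-D3(BJ)/def2-SVP in the gas phase. The next single point yields a barrier of 15.0 kcal/mol in electronic energy above the separated molecules at ωB97X-D/def2-SVP//B3LYP-D3(BJ)/def2-SVP in the gas phase. The third single point comes to a barrier of 17.0 kcal/mol in electronic energy above the separated molecules at M06-2X/def2-TZVP//B3LYP-D3(BJ)/def2-SVP in the gas phase.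

Now the two ends of the step, taken in the same order of levels. The level of the optimisation gives a reaction energy of -43.4 kcal/mol in electronic energy between the separate, relaxed molecules of the two sides at B3LYP-D3(BJ)/def2-SVP in the gas phase. Beside it stands a reaction energy of -43.1 kcal/mol in electronic energy between the separate, relaxed molecules of the two sides at B3LYP-D3(BJ)/6-31G(d)//B3LYP-D3(BJ)/def2-SVP in the gas phase. The next entry is a reaction energy of -51.7 kcal/mol in electronic energy between the separate, relaxed molecules of the two sides at ωB97X-D/def2-SVP//B3LYP-D3(BJ)/def2-SVP in the gas phase. The third single point comes to a reaction energy of -43.2 kcal/mol in electronic energy between the separate, relaxed molecules of the two sides at M06-2X/def2-TZVP//B3LYP-D3(BJ)/def2-SVP in the gas phase.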